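`C[C:5]([CH:3]=[CH2:8])=[CH2:2].CC(=O)/[CH:7]=[CH:6]/Cl`

Let us draw the ring in which the bonds change: at the saddle point the reacting atoms C8, C3, C5, C2, C6 and C7 form a ring of six atoms, endo, with the diene s-cis. The diene is `C[C:5]([CH:3]=[CH2:8])=[CH2:2]`; its methyl group stands on C5, and its two methylene ends are C8 and C2. Its partner is `CC(=O)/[CH:7]=[CH:6]/Cl`, with the acetyl group on C7 and the chlorine on C6. The product we write as `CC(=O)[C@H:7]1[CH2:8][CH:3]=[C:5](C)[CH2:2][C@@H:6]1Cl`.

We read the changes off the drawing. C8-C7 forms and C2-C6 forms. C8-C3 drops to a single bond, C5-C2 drops to a single bond, and C7-C6 drops to a single bond. C3-C5 rises to a double bond. Two new bonds, then, and a cyclohexene in which the acetyl group and the chlorine stand on neighbouring carbons.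

Now we need an energy, and before that a convention: the level is B3LYP-D3(BJ)/def2-SVP in the gas phase and the energies are given in electronic energy, unless something else is named; a barrier is counted from the separated molecules. The saddle point and the minima on both sides were optimised there, and all other levels are single points on those structures. How high is the climb at the geometry's own level? We write up a 9.8 kcal/mol barrier in electronic energy above the separated molecules at B3LYP-D3(BJ)/def2-SVP in the gas phase. For what the ring closure returns, the board takes a reaction energy of -48.0 kcal/mol in electronic energy between the separate, relaxed molecules of the two sides at B3LYP-D3(BJ)/def2-SVP in the gas phase.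

What does that barrier become when we keep the structures and change the level? We begin with the level of the same name but with the dispersion term left out. There the calculation gives a 20.9 kcal/mol barrier in electronic energy above the separated molecules at B3LYP/def2-SVP//B3LYP-D3(BJ)/def2-SVP in the gas phase. Against our starting number, going from B3LYP-D3(BJ)/def2-SVP to B3LYP/def2-SVP//B3LYP-D3(BJ)/def2-SVP, in electronic energy in the gas phase, raises the barrier, counted from the separated molecules, by 11.1 kcal/mol. The energy of reaction comes out as a reaction energy of -39.2 kcal/mol in electronic energy between the separate, relaxed molecules of the two sides at B3LYP/def2-SVP//B3LYP-D3(BJ)/def2-SVP in the gas phase.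

Next we change the basis set under that name. We find a 20.6 kcal/mol barrier in electronic energy above the separated molecules at B3LYP/6-31G(d)//B3LYP-D3(BJ)/def2-SVP in the gas phase. As for the shift, going from B3LYP-D3(BJ)/def2-SVP to B3LYP/6-31G(d)//B3LYP-D3(BJ)/def2-SVP, in electronic energy in the gas phase, raises the barrier, counted from the separated molecules, by 10.8 kcal/mol.

Then the other names, one at a time. With the same basis set as the geometry, we obtain a 14.4 kcal/mol barrier in electronic energy above the separated molecules at ωB97X-D/def2-SVP//B3LYP-D3(BJ)/def2-SVP in the gas phase, and going from B3LYP-D3(BJ)/def2-SVP to ωB97X-D/def2-SVP//B3LYP-D3(BJ)/def2-SVP, in electronic energy in the gas phase, raises the barrier, counted from the separated molecules, by 4.6 kcal/mol. Beside it goes a reaction energy of -55.0 kcal/mol in electronic energy between the separate, relaxed molecules of the two sides at ωB97X-D/def2-SVP//B3LYP-D3(BJ)/def2-SVP in the gas phase.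

Its relative on the board yields a 16.8 kcal/mol barrier in electronic energy above the separated molecules at ωB97M-V/def2-TZVP//B3LYP-D3(BJ)/def2-SVP in the gas phase. Here going from B3LYP-D3(BJ)/def2-SVP to ωB97M-V/def2-TZVP//B3LYP-D3(BJ)/def2-SVP, in electronic energy in the gas phase, raises the barrier, counted from the separated molecules, by 7.0 kcal/mol.

One level remains. What does it make of this same saddle point? Our final line holds a 13.8 kcal/mol barrier in electronic energy above the separated molecules at M06-2X/6-311+G(d,p)//B3LYP-D3(BJ)/def2-SVP in the gas phase, and going from B3LYP-D3(BJ)/def2-SVP to M06-2X/6-311+G(d,p)//B3LYP-D3(BJ)/def2-SVP, in electronic energy in the gas phase, raises the barrier, counted from the separated molecules, by 4.0 kcal/mol. Outside that comparison, ωB97M-V/def2-TZVP, which benchmarks usually find more accurate, gives this step a reaction energy of -48.9 kcal/mol on the same geometries.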